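Look at the two molecules with me, and begin where the forecaster began. The forecaster thought of a cycloaddition that would close the new ring in a single pass. Partner A is `[N-:8]=[N+:6]=[N:7]c1ccccc1Cl`, which bears N6, N7 and N8, and partner B is `C[C:5]#[C:9]Br`, which bears C5 and C9. Read the labels off the drawing: N7 carries the chlorophenyl ring, N6 sits in the middle of the chain of three nitrogens, and N8 is its free end. On the other molecule C5 carries the methyl group and C9 carries the bromine. The bonds N7-C9 and N8-C5 form, and a ring of five atoms is the result.

What did the forecaster make of the two ends? It reasoned that N7 would be the richer end of the nitrogen chain and that N8 would be the end that takes up density. It thought that the bromine should pull density away from C9 and that the methyl group should push density onto C5. To the forecaster, each nitrogen would therefore meet a carbon of the opposite character. It expected the contact of N7 with C9 to be the leading interaction, and it expected that distance to be the shorter of the two at the saddle point. The other contact should, it thought, be a little longer.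

How high did it put the climb? The forecaster argued that partner B would have to bend and that partner A would have to give up its straight chain. It reasoned that the pairing of the ends should take something off the cost, while it thought that the second substituent on partner B would add something back. Where along the way should the saddle point lie? The forecaster reasoned that a strongly exothermic ring closure should still have its transition state in the middle.

Now to the calculation, and geometry comes before energy. Start with the bond at the nitrogen that bears the aryl ring: the optimised saddle point has an N7-C9 distance of 2.24 Å at the transition state. For this contact, the forecast of 2.18 Å for N7-C9 is 0.06 Å shorter than the calculated value and counts as a hit. What about the free end of the chain? There the same structure shows an N8-C5 distance of 2.17 Å. The forecast of 2.32 Å for N8-C5 is 0.15 Å longer than the calculated value and counts as a hit. But the guess that N7-C9 would be the shorter of the two contacts does not hold: N8-C5 is the shorter.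

A distance alone does not tell you how much of a bond is there, so you need a second measure. A word on terms: by bond order is meant the Wiberg bond order in the IAO basis, by charge the IAO charge, at B3LYP-D3(BJ)/def2-SVP. By that measure you find N7-C9 with a bond order of 0.24 at the transition state and N8-C5 with a bond order of 0.29. How far along is that? On average the two forming bonds stand at 21% of their change in bond order. On the place of the saddle point along the path, the blind forecast that the transition state would be central does not hold: the transition state is early.

The energy remains. You need a convention before any such number: unless something else is named, an energy here is an electronic energy at ωB97M-V/def2-TZVP on geometries from B3LYP-D3(BJ)/def2-SVP in the gas phase, and a barrier is counted from the complex of the two partners. What do the two partners pay to reach their shapes at the saddle point? Computed for the fragments, the electronic distortion energy of partner A at B3LYP-D3(BJ)/def2-SVP in the gas phase, 16.9 kcal/mol, is larger than that of partner B, 11.0 kcal/mol. Where does the path end? The closed ring lies at a reaction energy of -69.2 kcal/mol in electronic energy between the minima at the two ends of the path at ωB97M-V/def2-TZVP//B3LYP-D3(BJ)/def2-SVP in the gas phase. And the climb itself? The calculation finds a barrier of 24.7 kcal/mol in electronic energy above the complex of the two partners at ωB97M-V/def2-TZVP//B3LYP-D3(BJ)/def2-SVP in the gas phase. As to that height, the blind forecast of 25.0 kcal/mol for the barrier in electronic energy above the complex of the two partners at ωB97M-V/def2-TZVP//B3LYP-D3(BJ)/def2-SVP in the gas phase lies 0.3 kcal/mol over the calculated value and counts as a hit.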